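`C[N+:1]([B-:4](F)(F)[CH2:3][C:7](c1c(F)c(F)c(F)c(F)c1F)=[CH2:9])=[CH2:2]`

One group is swapped between these two reactions: the ring on C7 is pentafluorophenyl in one and 4-bromophenyl in the other. The pentafluorophenyl member is drawn as `C[N+:1]([B-:4](F)(F)[CH2:3][C:7](c1c(F)c(F)c(F)c(F)c1F)=[CH2:9])=[CH2:2]>>C[N:1]([B:4](F)F)[CH2:2][CH2:9][C:7](c1c(F)c(F)c(F)c(F)c1F)=[CH2:3]`, and the 4-bromophenyl member as `C[N+:1]([B-:4](F)(F)[CH2:3][C:7](c1ccc(Br)cc1)=[CH2:9])=[CH2:2]>>C[N:1]([B:4](F)F)[CH2:2][CH2:9][C:7](c1ccc(Br)cc1)=[CH2:3]`. In both, N1 carries a methyl group, the methylene end C2 and the boron B4 with its two fluorines. B4 holds the carbon C3, C3 is joined to C7, and C7 is joined to the methylene end C9 by a double bond.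

C9-C2 forms and C3-B4 breaks. C7-C3 rises to a double bond, while C9-C7 and N1-C2 each drop to a single bond. The reacting atoms C2, C9, C7, C3, B4 and N1 form a ring of six atoms. The changed group sits on C7. This carbon keeps all its neighbours, and it stands next to both carbons where a bond is made or lost, C9 and C3. What does a swap at this position do to the barrier? Does it reach the bond at C9, the bond at C3, or both?

A word on the energies: unless something else is named, an energy here is an electronic energy at ωB97M-V/def2-TZVP on geometries from B3LYP-D3(BJ)/def2-SVP in the gas phase and a barrier is counted from the reactant at its lowest located minimum. In the calculation, going from the pentafluorophenyl member to the 4-bromophenyl member lowers the barrier in electronic energy above the reactant at its lowest located minimum at ωB97M-V/def2-TZVP//B3LYP-D3(BJ)/def2-SVP in the gas phase by 4.1 kcal/mol, from 11.1 kcal/mol to 7.0 kcal/mol.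

Now to each member's transition state, bond by bond; the bond orders are of Wiberg's kind, in the IAO basis and the charges are IAO charges, at B3LYP-D3(BJ)/def2-SVP. Start with the breaking bond at C3. How far has C3-B4 come in each member? The share of its change in bond order that C3-B4 has made at the transition state of the pentafluorophenyl member, 29%, is larger than that at the transition state of the 4-bromophenyl member, 22%. What of the forming bond C9-C2, and of the charges on the reacting atoms? The two members are about the same in the share of its change in bond order that C9-C2 has made, the charge on C9, the charge on C3, the charge on B4 and the charge on C2, all at the transition state. How do the two bonds stand against each other in the 4-bromophenyl member? At the transition state of the 4-bromophenyl member, C3-B4 is less advanced than C9-C2. And where on the path do the saddle points lie? The transition state is early in both members.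

Where does each step end? The reaction energy in electronic energy between the reactant and the product, each at its lowest located minimum at ωB97M-V/def2-TZVP//B3LYP-D3(BJ)/def2-SVP in the gas phase for the 4-bromophenyl member, -25.1 kcal/mol, is lower than that for the pentafluorophenyl member, -23.2 kcal/mol. Last, what of the barriers on the geometries' own method? The barrier in electronic energy above the reactant at its lowest located minimum at B3LYP-D3(BJ)/def2-SVP in the gas phase for the pentafluorophenyl member, 7.1 kcal/mol, is higher than that for the 4-bromophenyl member, 3.6 kcal/mol.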